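How high is the barrier for `CCO[C:9]1=[C:6](C(=O)OC)[CH2:5][S:8](=O)(=O)[CH2:4]1>>CCO[C:9]([C:6](C(=O)OC)=[CH2:5])=[CH2:4].O=[S:8]=O`, and how much does that number depend on the level of theory?

Start with the bonds, and read them off the labels. C5-S8 breaks and C4-S8 breaks. C5-C6 rises to a double bond, C4-C9 rises to a double bond, and C6-C9 drops to a single bond. Now look at what carries those bonds. The reactant is a five-membered ring of S8, C5, C6, C9 and C4. C9 bears the ethoxy group, C6 bears the methyl ester group, and S8 bears its two oxygens. Once both bonds to S8 are gone, the sulfur leaves with those oxygens as `O=S=O`, while C4 and C5 end up as the two methylene ends of the diene `C=C(OCC)C(=C)C(=O)OC`. As drawn, from left to right, this step is a cheletropic loss of sulfur dioxide from a 3-sulfolene to a diene.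

Next, where the structures come from. The saddle point and the minima on both sides were optimised at B3LYP-D3(BJ)/def2-SVP, and every other level is a single point on those geometries. That leaves two open questions. What does each of the other levels do to the barrier? And how high is the barrier at each of them? Let me fix the convention before any energy appears: what follows is electronic energy at B3LYP-D3(BJ)/def2-SVP in the gas phase wherever nothing else is named, with each barrier counted from the reactant at its lowest located minimum.

Take the shifts one at a time. Two of the other levels keep the basis set of the geometry's own level and change the functional. Here is the first of them. In electronic energy in the gas phase, the change from B3LYP-D3(BJ)/def2-SVP to PBE0-D3(BJ)/def2-SVP//B3LYP-D3(BJ)/def2-SVP raises the barrier, counted from the reactant at its lowest located minimum, by 7.2 kcal/mol. Now the second functional on that basis set. In electronic energy in the gas phase, the change from B3LYP-D3(BJ)/def2-SVP to ωB97X-D/def2-SVP//B3LYP-D3(BJ)/def2-SVP raises the barrier, counted from the reactant at its lowest located minimum, by 8.8 kcal/mol. Next, keep that functional and change the basis set. In electronic energy in the gas phase, the change from B3LYP-D3(BJ)/def2-SVP to ωB97X-D/def2-TZVP//B3LYP-D3(BJ)/def2-SVP raises the barrier, counted from the reactant at its lowest located minimum, by 14.3 kcal/mol. One level remains, and it differs from the geometry's own level in both functional and basis set. In electronic energy in the gas phase, the change from B3LYP-D3(BJ)/def2-SVP to M06-2X/6-311+G(d,p)//B3LYP-D3(BJ)/def2-SVP raises the barrier, counted from the reactant at its lowest located minimum, by 8.4 kcal/mol.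

With the shifts in hand, we can write down the barriers, in the same order, beginning from the geometry's own level. The step starts from a 19.3 kcal/mol barrier in electronic energy above the reactant at its lowest located minimum at B3LYP-D3(BJ)/def2-SVP in the gas phase. The first single point gives a 26.4 kcal/mol barrier in electronic energy above the reactant at its lowest located minimum at PBE0-D3(BJ)/def2-SVP//B3LYP-D3(BJ)/def2-SVP in the gas phase. The second gives a 28.1 kcal/mol barrier in electronic energy above the reactant at its lowest located minimum at ωB97X-D/def2-SVP//B3LYP-D3(BJ)/def2-SVP in the gas phase. With the change of basis set comes a 33.6 kcal/mol barrier in electronic energy above the reactant at its lowest located minimum at ωB97X-D/def2-TZVP//B3LYP-D3(BJ)/def2-SVP in the gas phase. The remaining level gives a 27.6 kcal/mol barrier in electronic energy above the reactant at its lowest located minimum at M06-2X/6-311+G(d,p)//B3LYP-D3(BJ)/def2-SVP in the gas phase.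

You will also want the energy between the two ends of the step, so let us go through the levels once more. The geometry's own level has a reaction energy of 7.4 kcal/mol in electronic energy between the separate, relaxed molecules of the two sides at B3LYP-D3(BJ)/def2-SVP in the gas phase. The next entry is a reaction energy of 18.9 kcal/mol in electronic energy between the separate, relaxed molecules of the two sides at PBE0-D3(BJ)/def2-SVP//B3LYP-D3(BJ)/def2-SVP in the gas phase. Then comes a reaction energy of 11.8 kcal/mol in electronic energy between the separate, relaxed molecules of the two sides at ωB97X-D/def2-SVP//B3LYP-D3(BJ)/def2-SVP in the gas phase. The change of basis set brings a reaction energy of 17.4 kcal/mol in electronic energy between the separate, relaxed molecules of the two sides at ωB97X-D/def2-TZVP//B3LYP-D3(BJ)/def2-SVP in the gas phase. The remaining level has a reaction energy of 11.5 kcal/mol in electronic energy between the separate, relaxed molecules of the two sides at M06-2X/6-311+G(d,p)//B3LYP-D3(BJ)/def2-SVP in the gas phase.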